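`C/[N:5]=[C:8](\N)[O:3][CH:7]=O`

The reactant carries a methyl group on N5, an amino group on C8 and a formyl group on O3: `C/[N:5]=[C:8](\N)[O:3][CH:7]=O>>C[N:5]([CH:7]=O)[C:8](N)=[O:3]`. The bonds that change in this step: a carbon-nitrogen bond forms, a carbon-oxygen bond breaks, a carbon-oxygen single bond becomes a double bond and a carbon-nitrogen double bond becomes a single bond; the members of its class, steps that start from one molecule, drawn from two public data sets and recomputed here, share this pattern. Of a structure only the changing bonds, and which of them have an atom in common, decide on membership; 9 non-hydrogen atoms is the largest member's size.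

The reactant is an isourea whose oxygen bears a formyl group. C8 holds three heteroatoms: the imine nitrogen N5, the amino nitrogen and O3. O3 links C8 to C7, and C7 bears one hydrogen and a carbonyl oxygen. N5 has its double bond to C8 and its methyl group, and it carries no hydrogen. Two atoms, C8 and O3, stand between N5 and C7 in the drawing. The formyl group travels from oxygen to nitrogen: C7-O3 breaks and C7-N5 forms. At C8, the bond C8-O3 rises to a double bond and C8-N5 drops to a single bond. At the saddle point N5, C8, O3 and C7 make up a ring of four atoms. The product is a urea: O3 is now the carbonyl oxygen of C8, and N5 bears the formyl group as well as its methyl group and C8. Reactant and product are isomers, and neither drawing shows a formal charge.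

Gas phase, electronic energies, barriers from the minimum at the reactant end of the path; the geometries come from B3LYP-D3(BJ)/def2-SVP. From B3LYP-D3(BJ)/def2-SVP to ωB97M-V/def2-TZVP this step's barrier goes from 19.1 kcal/mol to 20.0 kcal/mol: by +0.9 kcal/mol. Of its class 50 steps are computed alike: for them that move has a median of +1.5 kcal/mol, and eight of ten lie between +0.1 kcal/mol and +4.7 kcal/mol: this step lies inside that span. Here the allowance outweighs the class's median move, +1.5 kcal/mol; take the barrier at B3LYP-D3(BJ)/def2-SVP of a next step computed alike and add the median of its class; the barrier at ωB97M-V/def2-TZVP should lie within 3.2 kcal/mol of that: the sum lay that near in eight of ten or more of the steps counted. Left as it stands, this step's 19.1 kcal/mol at B3LYP-D3(BJ)/def2-SVP lies 0.9 kcal/mol from its barrier at ωB97M-V/def2-TZVP; adding the median gives 20.6 kcal/mol and leaves 0.6 kcal/mol: within the allowance. This step is one of the 50 steps counted.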